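Which bonds change when this allylic amine oxide rearranges, and what can be said of its reaction energy?

Look at the step as drawn, `C[N+:4](C)([CH2:7][C:9](C1CCC1)=[CH2:1])[O-:3]>>C[N:4](C)[O:3][CH2:1][C:9](C1CCC1)=[CH2:7]`, and begin with the groups on the reacting atoms. On the left, N4 bears a formal positive charge, two methyl groups and the methylene carbon C7, and O3, joined to N4, bears a formal negative charge. C7 is joined to C9, which carries a cyclobutyl group and a double bond to the terminal methylene carbon C1.

The step drawn here, read from left to right, is a [2,3]-Meisenheimer rearrangement of an allylic amine oxide.

The reactant is neutral overall, an amine oxide with its two formal charges on neighbouring atoms. O3, N4, C7, C9 and C1 make up a chain of five atoms in it, and the two ends of that chain, O3 and C1, are the atoms that become bonded. The product is an alkoxyamine with no formal charges, in which O3 stands between N4 and C1. The new bond on the product side is C1-O3, and the bond that is gone is C7-N4. Between the carbons, C1-C9 drops to a single bond and C9-C7 rises to a double bond, which makes C7 the terminal alkene carbon of the product.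

Everything here is at B3LYP-D3(BJ)/def2-SVP in the gas phase, the geometries and harmonic frequencies too; the class is one in which one molecule becomes another; the two reaction energies told here are taken between the reactant and the product, each at its lowest located minimum, as the product side's energy less the reactant side's. A correction of -0.5 kcal/mol leads from this step's reaction energy of -14.2 kcal/mol in electronic energy to -14.7 kcal/mol with zero-point energy. Every vibration keeps some energy even at absolute zero, its zero-point energy, and the correction is the change of that energy; as many molecules leave as entered, and what changes is how stiff the vibrations are. Taking every class together, over 17,607 computed steps in which one molecule becomes another, none larger than 26 non-hydrogen atoms, 0.0 kcal/mol is the median correction, and from -0.9 kcal/mol to +1.9 kcal/mol lie four in five; for any such step of a class not counted here the rule by the count of molecules lets the electronic reaction energy stand as the estimate; margin 1.9 kcal/mol. -0.6 kcal/mol is the median correction of 91 counted steps of this one class; four in five of them lie from -1.0 kcal/mol to -0.1 kcal/mol; this step lies inside that range. Knowing the class sharpens the estimate: take 0.6 kcal/mol off the electronic reaction energy of a further step to reach the one with zero-point energy, margin 0.5 kcal/mol (how far that range reaches from its median: at least four in five of the counted steps stay within that margin); it is the correction's spread that the margin measures: how accurate the reaction energy is at this level is another matter; a class whose margin is over half of its median (0.5 kcal/mol on 0.6 kcal/mol) settles the correction's sign in four cases of five and leaves its size between -1.0 kcal/mol and -0.1 kcal/mol: the sign carries over, the amount does not. This step by the count of molecules: -14.2 kcal/mol unchanged, against -14.7 kcal/mol from the calculation, a gap of 0.5 kcal/mol, inside the count's margin of 1.9 kcal/mol. By the class's rule the estimate is -14.2 kcal/mol less 0.6 kcal/mol, or -14.8 kcal/mol: a gap of 0.1 kcal/mol to the computed -14.7 kcal/mol, inside that rule's margin of 0.5 kcal/mol; on this step the class's rule is the closer of the two.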